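The first thought on seeing `Clc1cc[n:2]cc1.C[CH:8](C)[S+:4](C)C>>C[CH:8](C)[n+:2]1ccc(Cl)cc1.C[S:4]C` goes to the ring nitrogen and to the carbon bound to the positively charged sulfur. As drawn, from left to right, this step is a bimolecular transfer of an alkyl group from an onium salt to an azine. Partner A is `Clc1cc[n:2]cc1`, which bears N2, and partner B is `C[CH:8](C)[S+:4](C)C`, which bears S4 and C8. The azine ring has six atoms, with a chlorine on the ring carbon opposite the nitrogen. S4 carries two methyl groups and an isopropyl group, which it holds through C8. The formal positive charge stands on S4 at the left of the arrow and on N2 at the right. N2-C8 forms and C8-S4 breaks, and dimethyl sulfide is left as a neutral molecule.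

The forecaster pictured the lone pair of N2 attacking C8 from the back. The two methyl groups on C8 should make that approach cost more than a methyl transfer would. The chlorine was expected to weaken the ring nitrogen as a nucleophile. The forecaster thought the sulfonium centre an excellent leaving group. The forecaster judged the barrier by balancing that leaving group against the substituted carbon and the weakened nucleophile. For the geometry, it expected the breaking bond to be clearly stretched, and it expected the forming bond to be still long. The forecaster assumed that both bonds would be extended about equally. It concluded from that picture that the transition state would be central.

The geometry of the saddle point comes first, and it has a single imaginary frequency of 362i cm-1. The forming bond is the place to begin. The computed structures give N2-C8 measuring 1.50 Å at the product end of the path and N2-C8 measuring 2.26 Å at the transition state. The forecast of 2.15 Å for N2-C8 was 0.11 Å too short, which counts as a hit.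

The bond to sulfur is the next question. Its length starts from C8-S4 measuring 1.86 Å at the reactant end of the path and reaches C8-S4 measuring 2.53 Å at the transition state. The forecast of 2.38 Å for C8-S4 was 0.15 Å too short, which counts as a hit.

Lengths alone leave open how far each bond has gone, and the electronic structure speaks to that. Bond orders are Wiberg bond orders in the IAO basis and charges are IAO charges, at B3LYP-D3(BJ)/ma-def2-SVP (with p functions on hydrogen). The saddle point has a bond order of 0.26 for N2-C8 at the transition state and a bond order of 0.37 for C8-S4. N2-C8 has made 28% of its change in bond order, and C8-S4 has made 60% of its change in bond order. On average the two forming and breaking bonds stand at 44% of their change in bond order. The blind forecast that the transition state would be central holds: the saddle point is central. The path has a single stage, and along the path C8-S4 changes before N2-C8. In the motion across the saddle point, of the stretching of the two forming and breaking bonds in the imaginary mode, C8-S4 makes up 53%.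

The distribution of charge is a further view of the same point on the path. Partner A has given up 0.22 e of charge at the transition state, and partner B has taken up 0.22 e of charge at the transition state. The attacking atom carries -0.30 e on N2 at the reactant end of the path and -0.21 e on N2 at the transition state. The central carbon carries -0.14 e on C8 at the reactant end of the path and 0.11 e on C8 at the transition state. The sulfur carries 0.70 e on S4 at the reactant end of the path and 0.27 e on S4 at the transition state.

The energetic side of the step remains. For all that follows, energies are given in free energy (harmonic, 1 M) at PBE0-D3(BJ)/def2-TZVP//B3LYP-D3(BJ)/ma-def2-SVP (with p functions on hydrogen) in a conductor-like polarizable continuum model of acetonitrile, unless something else is named, and a barrier is counted from the complex of the two partners; the geometries were optimised in that medium too. The frontier orbitals open this part of the account, with the HOMO of partner A at -7.7 eV at B3LYP-D3(BJ)/ma-def2-SVP (with p functions on hydrogen) and the LUMO of partner B at -0.4 eV at B3LYP-D3(BJ)/ma-def2-SVP (with p functions on hydrogen). The gap from the HOMO of partner A to the LUMO of partner B at B3LYP-D3(BJ)/ma-def2-SVP (with p functions on hydrogen), 7.3 eV, is smaller than the gap from the HOMO of partner B to the LUMO of partner A at B3LYP-D3(BJ)/ma-def2-SVP (with p functions on hydrogen), 7.7 eV.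

The cost of reshaping each partner is the next item. The electronic distortion energy of partner B at B3LYP-D3(BJ)/ma-def2-SVP (with p functions on hydrogen) in a conductor-like polarizable continuum model of acetonitrile, 26.8 kcal/mol, is larger than that of partner A, 0.2 kcal/mol. The 0.2 kcal/mol of electronic energy to distort partner A, the 26.8 kcal/mol of electronic energy to distort partner B and the electronic interaction energy of -9.7 kcal/mol between them add up to the barrier of 17.3 kcal/mol in electronic energy above the separated molecules at B3LYP-D3(BJ)/ma-def2-SVP (with p functions on hydrogen) in a conductor-like polarizable continuum model of acetonitrile.

Between the two ends of the path the calculation has a reaction energy in free energy (harmonic, 1 M) between the minima at the two ends of the path at PBE0-D3(BJ)/def2-TZVP//B3LYP-D3(BJ)/ma-def2-SVP (with p functions on hydrogen) in a conductor-like polarizable continuum model of acetonitrile that comes to -6.6 kcal/mol.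

The climb from the complex comes out as a 26.7 kcal/mol barrier in free energy (harmonic, 1 M) above the complex of the two partners at PBE0-D3(BJ)/def2-TZVP//B3LYP-D3(BJ)/ma-def2-SVP (with p functions on hydrogen) in a conductor-like polarizable continuum model of acetonitrile. The blind forecast of 26.0 kcal/mol for the barrier in free energy (harmonic, 1 M) above the complex of the two partners at PBE0-D3(BJ)/def2-TZVP//B3LYP-D3(BJ)/ma-def2-SVP (with p functions on hydrogen) in a conductor-like polarizable continuum model of acetonitrile was 0.7 kcal/mol too low, which counts as a hit.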